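What does exchanging a tert-butyl group for a pentafluorophenyl group do to the transfer of a hydrogen from sulfur to silicon?

The single change is the group on one ring carbon: `CC(C)(C)C1([SH+][SiH2-])CC1` carries a tert-butyl group there and `Fc1c(F)c(F)c(C2([SH+][SiH2-])CC2)c(F)c1F` a pentafluorophenyl group. Every other atom is alike in the two structures. The step, drawn for the tert-butyl member, is `CC(C)(C)C1([S@@H+:6][SiH2-:3])CC1>>CC(C)(C)C1([S:6][SiH3:3])CC1`. In the reactant, S6 bears H6 and a positive formal charge, while Si3 bears two hydrogens and a negative formal charge. H6 moves from S6 to Si3, so the Si3-H6 bond forms and the S6-H6 bond breaks in the same step. S6 stays bonded to Si3 and to the ring carbon, and both formal charges are gone in the product.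

Where does the varied group stand relative to these atoms? It sits on the ring carbon attached to S6. That carbon keeps all its bonds as drawn, so the change lies next to a reacting atom and touches none of the bonds that form or break.

What, then, happens to the barrier? The setting, unless another is named: electronic energy, ωB97M-V/def2-TZVP//B3LYP-D3(BJ)/def2-SVP, the gas phase, with a barrier measured from the reactant at its lowest located minimum. In the calculation, going from the tert-butyl member to the pentafluorophenyl member lowers the barrier in electronic energy above the reactant at its lowest located minimum at ωB97M-V/def2-TZVP//B3LYP-D3(BJ)/def2-SVP in the gas phase by 2.3 kcal/mol, from 21.8 kcal/mol to 19.5 kcal/mol.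

What does each transition state look like? Bond orders are Wiberg bond orders in the IAO basis and charges are IAO charges, at B3LYP-D3(BJ)/def2-SVP. The group stands beside S6. The bond to ask about next is S6-H6, then Si3-H6. How far has each come in each member? At the transition state of the tert-butyl member, Si3-H6 and S6-H6 are about equally far along. Turning to the other group, Si3-H6 and S6-H6 are about equally far along at the transition state of the pentafluorophenyl member. Along the path, the transition state is central in both members. Set side by side, the two members are about the same in the share of its change in bond order that Si3-H6 has made, the share of its change in bond order that S6-H6 has made and the charge on H6, all at the transition state.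

What charge sits on the sulfur that carries the varied neighbour? Here the charge on S6 at the transition state of the pentafluorophenyl member, 0.00 e, is more positive than that at the transition state of the tert-butyl member, -0.03 e. At the silicon receiving H6, the calculation has 0.17 e on Si3 at the transition state of the tert-butyl member against 0.19 e on Si3 at the transition state of the pentafluorophenyl member.

Where does the step end? For the two products, the reaction energy in electronic energy between the reactant and the product, each at its lowest located minimum at ωB97M-V/def2-TZVP//B3LYP-D3(BJ)/def2-SVP in the gas phase for the tert-butyl member, -43.4 kcal/mol, is higher than that for the pentafluorophenyl member, -45.7 kcal/mol.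

Beside the first pair of barriers stands a second one: the barrier in electronic energy above the reactant at its lowest located minimum at B3LYP-D3(BJ)/def2-SVP in the gas phase for the pentafluorophenyl member, 15.4 kcal/mol, is lower than that for the tert-butyl member, 17.5 kcal/mol.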